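Notes to self, groups at the reacting atoms first, straight off the drawing: `C[C:2]#[N+:7][S-:3].CO[C:6]1=[CH:9]CCCC1=O>>CO[C@@:6]12C(=O)CCC[C@@H:9]1[C:2](C)=[N:7][S:3]2`. The step drawn here, read from left to right, is a 1,3-dipolar cycloaddition of a nitrile sulfide to an alkene. On the left, the nitrile sulfide is a short chain: C2 carries a methyl group and is triple-bonded to N7, which has the formal plus charge, and N7 is singly bonded to S3, which has the formal minus charge. The alkene partner is a six-membered ring ketone with C9-C6 as its ring double bond. C6 carries a methoxy group and is bonded to the ketone carbon; C9 carries one hydrogen and is bonded to a ring methylene. On the right stands one bicyclic molecule with no formal charges. Two bonds form, C2-C9 and S3-C6, and they close a new five-membered ring of C2, N7, S3, C6 and C9, fused to the six-membered ring along C9-C6. No bond is gone outright. C9-C6 drops to a single bond, and C2-N7 is drawn as a double bond on this side. C6 now has four neighbours: S3, the methoxy oxygen, the ketone carbon and C9. C9 has C2, C6, the ring methylene and its hydrogen, and both carbons are drawn with defined stereochemistry. By reaction energy is meant the difference between the separate, relaxed molecules of the two sides; all energies are electronic energies in the gas phase; both levels are run on one set of geometries, from B3LYP-D3(BJ)/def2-SVP. This step's reaction energy reads -39.1 kcal/mol at B3LYP-D3(BJ)/def2-SVP and -35.0 kcal/mol at B3LYP-D3(BJ)/def2-TZVP; the shift is +4.1 kcal/mol. Within the class, over 792 counted steps, the median shift is +3.6 kcal/mol, with eight of ten between +2.7 kcal/mol and +4.7 kcal/mol; this step is among those counted and lies inside that span. For a further step in this class, its reaction energy at B3LYP-D3(BJ)/def2-SVP plus 3.6 kcal/mol stands for the one at B3LYP-D3(BJ)/def2-TZVP, with a margin of 1.1 kcal/mol, as far as that span reaches from the median; the margin is on the shift between the two levels alone, not on how accurate either level is. This step by the rule: -39.1 kcal/mol plus 3.6 kcal/mol comes to -35.5 kcal/mol, against -35.0 kcal/mol at B3LYP-D3(BJ)/def2-TZVP, 0.5 kcal/mol away, inside the margin. This step's reaction energy is better taken from ωB97M-V/def2-TZVP, which on the same geometries gives -45.9 kcal/mol.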